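Which bonds change in the step `CC(C)(N)[N+:6](C)([O-:4])[CH2:8]C>>CC(C)(N)[N:6](C)[O:4][CH2:8]C`, how high is its barrier, and what does this step say for a next one of its class? The reactant `C[CH2:8][N+:6](C)([O-:4])C(C)(C)N` has a positively charged nitrogen, N6, with four substituents: a negatively charged oxygen, O4, a methyl group, an ethyl group joined through its methylene carbon C8, and a carbon that bears two methyl groups and an amino group. The steps of one class all share one pattern of changing bonds between the same elements; in this step a carbon-oxygen bond forms and a carbon-nitrogen bond breaks; the members are steps that start from one molecule, taken from a public data set and computed anew. Membership goes by the changing bonds and by which of them share an atom, not by what else the molecule bears; the largest member has 10 non-hydrogen atoms. The reacting carbon C8 carries two hydrogens and a methyl group, and its one bond to a heteroatom is the bond to N6. The oxygen O4 has N6 as its single neighbour. The amino nitrogen stands one carbon away from N6 and carries no formal charge. The positive charge on N6 and the negative charge on O4 cancel, and the reactant is neutral overall. Neither molecule contains a ring. In the step, C8-N6 breaks and C8-O4 forms. The product `C[CH2:8][O:4][N:6](C)C(C)(C)N` has C8-O4 as its new bond: O4 now bears the ethyl group, N6 has three substituents, and neither atom carries a formal charge. On geometries from B3LYP-D3(BJ)/def2-SVP throughout: electronic energies in the gas phase, with barriers from the minimum at the reactant end of the path. Between B3LYP/def2-SVP and B3LYP-D3(BJ)/def2-SVP this step's barrier moves by +1.5 kcal/mol: from 54.9 kcal/mol to 56.4 kcal/mol. For that change the class's median is +0.8 kcal/mol over 145 steps computed alike; eight of ten lie between +0.2 kcal/mol and +1.2 kcal/mol; this step lies over the upper end of that span. Add the class's median to a barrier at B3LYP/def2-SVP: in eight of ten or more of these steps the sum lay within 0.6 kcal/mol of the barrier at B3LYP-D3(BJ)/def2-SVP; on a next step of the class allow for as much. Left as it stands, this step's 54.9 kcal/mol at B3LYP/def2-SVP lies 1.5 kcal/mol from its barrier at B3LYP-D3(BJ)/def2-SVP; the sum with the median, 55.7 kcal/mol, is 0.7 kcal/mol off, outside the allowance. This step belongs to the 145 steps counted.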